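A: Start with the drawings, `C[C:8]1=[CH:4][C:5]2(C(C)C)O[N:7]12` and `C=C[C:5]12[CH:4]=[C:8](C)[N:7]1O2`. Each has a three-membered ring of carbon, oxygen and nitrogen fused to a four-membered ring. C5 bears an isopropyl group in one member and a vinyl group in the other, and it also carries the ring oxygen, N7 and C4. C8 bears a methyl group in both members.

B: Does the varied group sit on a reacting atom?

A: Yes, directly. C5-N7 breaks, and C5 is one of its two atoms. C5-C4, C8-C4 and C8-N7 change their order as well. The products, `Cc1cc(C(C)C)on1` and `C=Cc1cc(C)no1`, each hold a single five-membered ring.

B: What should the group on C5 do to the barrier?

A: The forecaster reasoned that C5 would flatten along the path and develop a p-type orbital. An isopropyl group should help that orbital only weakly. A vinyl group should conjugate with it directly, and the forecaster reasoned that the reactant, saturated at C5, would gain little from this. The vinyl group would then lower the transition state more than the reactant. The forecaster expected the vinyl member to have the lower barrier, and it guessed a figure for the gap between the two. Unless something else is named, an energy here is an electronic energy at ωB97M-V/def2-TZVP on geometries from B3LYP-D3(BJ)/def2-SVP in the gas phase, and a barrier is counted from the minimum at the reactant end of the path. On the two barriers: the blind forecast that the vinyl member would have the lower barrier holds: the barrier in electronic energy above the minimum at the reactant end of the path at ωB97M-V/def2-TZVP//B3LYP-D3(BJ)/def2-SVP in the gas phase for the vinyl member, 22.7 kcal/mol, is lower than that for the isopropyl member, 24.4 kcal/mol.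

B: And the size of the gap?

A: The blind forecast of 3.0 kcal/mol for the gap by which the vinyl member would lie below the other, both barriers taken in electronic energy above the minimum at the reactant end of the path at ωB97M-V/def2-TZVP//B3LYP-D3(BJ)/def2-SVP in the gas phase, came out 1.3 kcal/mol too large, which counts as a hit.

B: Put the two members side by side, from one to the other.

A: The barrier in electronic energy above the minimum at the reactant end of the path at ωB97M-V/def2-TZVP//B3LYP-D3(BJ)/def2-SVP in the gas phase of the isopropyl member lies 1.7 kcal/mol above that of the vinyl member.

B: Now the transition states. How far has C5-N7 come in each?

A: Bond orders are Wiberg bond orders in the IAO basis, at B3LYP-D3(BJ)/def2-SVP. For that bond, the two members are about the same in the C5-N7 distance and the share of its change in bond order that C5-N7 has made, all at the transition state.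

B: Where does each saddle point sit along its path?

A: The transition state is late in both members.

B: And where does the step end?

A: For the whole step, the reaction energy in electronic energy between the minima at the two ends of the path at ωB97M-V/def2-TZVP//B3LYP-D3(BJ)/def2-SVP in the gas phase for the vinyl member, -69.0 kcal/mol, is lower than that for the isopropyl member, -67.5 kcal/mol.

B: Is there another pair of barriers to place beside these?

A: The vinyl member has a barrier for the vinyl member of 20.4 kcal/mol in electronic energy above the minimum at the reactant end of the path at B3LYP-D3(BJ)/def2-SVP in the gas phase. The isopropyl member shows a barrier for the isopropyl member of 23.4 kcal/mol in electronic energy above the minimum at the reactant end of the path at B3LYP-D3(BJ)/def2-SVP in the gas phase.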